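`CC(=O)OC[N+:5](=[CH2:3])[CH-:9]/[CH:8]=[CH:7]/C`

A methylene end at C3 and a methyl group on C7 mark the two reacting carbons in `CC(=O)OC[N+:5](=[CH2:3])[CH-:9]/[CH:8]=[CH:7]/C>>CC(=O)OC[N:5]1[CH2:3][C@@H:7](C)[CH:8]=[CH:9]1`. As drawn, from left to right, this step is a 1,5-electrocyclisation of a C-vinyl azomethine ylide.

What is the molecule on the left? It is an open chain of five heavy atoms, running C3, N5, C9, C8, C7. N5 carries the formal positive charge, an acetoxymethyl group and a double bond to C3. C9, next to N5, carries one hydrogen and the formal negative charge. C8-C7 is a double bond, drawn with C9 and the methyl group trans across it.

What is the molecule on the right? It is a neutral five-membered ring of N5, C3, C7, C8 and C9. C7, which holds the methyl group and one hydrogen, is a stereocentre, drawn in one configuration. C3 is a ring methylene.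

Which bonds differ between the two sides? C3-C7 is the new bond, and it closes the ring. N5-C3 drops to a single bond. C8-C7 drops to a single bond. C9-C8 rises to a double bond. No bond breaks.

Each reaction energy is taken between the reactant and the product, each at its lowest located minimum; one set of geometries, optimised at B3LYP-D3(BJ)/def2-SVP, serves both levels; the comparison is of electronic energies in the gas phase. At M06-2X/def2-TZVP this step's reaction energy is -46.1 kcal/mol; at ωB97M-V/def2-TZVP it is -50.4 kcal/mol; the shift is -4.3 kcal/mol. Within the class, over 169 counted steps, the shift has its median at -3.5 kcal/mol; -4.4 kcal/mol to -2.1 kcal/mol holds eight of ten; this step is among those counted and lies inside that span. For a further step in this class, take 3.5 kcal/mol off the value at M06-2X/def2-TZVP, and the result estimates that step's reaction energy at ωB97M-V/def2-TZVP, usually to within 1.4 kcal/mol (how far that span reaches from its median); the margin tells how well the one level can stand in for the other in this class, not how accurate either is. Worked on this step, -46.1 kcal/mol less 3.5 kcal/mol makes -49.6 kcal/mol; the value computed at ωB97M-V/def2-TZVP is -50.4 kcal/mol; the difference, 0.8 kcal/mol, is inside the margin; the rule aside, 4.3 kcal/mol separates the value at M06-2X/def2-TZVP from the value at ωB97M-V/def2-TZVP.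

How often such an estimate holds was counted on some computed cases of the class; for further cases it may hold less often.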